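The question: which bonds change in the step `C[CH:8](C)[C@H:5](N)[CH2:1][O:7]O>>C[CH:8](C)[CH2:1][C@H:5](N)[O:7]O`, how high is its barrier at each of two levels of calculation, and what do the other steps of its class say about a next one?

As drawn, the reactant is an open chain: C5 bears an amino group and one hydrogen, and it stands between C8, the methine carbon of an isopropyl group, and C1, a methylene carbon that carries the hydroperoxy group through O7.

A class here gathers steps in which the same bonds change; in this step a carbon-carbon bond forms, a carbon-oxygen bond forms, a carbon-carbon bond breaks and a carbon-oxygen bond breaks; its fellow members are steps that start from one molecule, from two public data sets, recomputed here.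

Of a structure only the changing bonds, and which of them have an atom in common, decide on membership; 10 non-hydrogen atoms is the largest member's size.

Reactant and product are isomers, one molecule on each side, and neither has a ring or a formal charge as drawn. C5-C8 breaks, which parts the amino-bearing carbon from the isopropyl methine carbon. C1-O7 breaks, which parts the methylene carbon from the hydroperoxy group. At the saddle point the reacting atoms C1, C5, C8 and O7 make up a ring of four atoms. In the product, C8-C1 forms, and C1 is now the methylene carbon of an isobutyl group; C5-O7 forms, and C5 now bears the amino group, the hydroperoxy group and one hydrogen.

Both barriers are electronic energies in the gas phase, counted from the minimum at the reactant end of the path, on geometries from B3LYP-D3(BJ)/def2-SVP.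

The barrier of this step: 85.4 kcal/mol at B3LYP/def2-SVP; 85.0 kcal/mol at B3LYP-D3(BJ)/def2-SVP; the move, -0.4 kcal/mol.

Eight of ten of the 95 steps of its class computed alike show a move between -1.2 kcal/mol and 0.0 kcal/mol, with a median of -0.6 kcal/mol: this step lies inside that span.

For a next step computed alike expect the barrier at B3LYP-D3(BJ)/def2-SVP within 0.6 kcal/mol of its barrier at B3LYP/def2-SVP plus the class's median: the sum lay that near in eight of ten or more of the steps counted.

With nothing added this step's barriers at B3LYP/def2-SVP and at B3LYP-D3(BJ)/def2-SVP lie 0.4 kcal/mol apart; adding the median gives 84.8 kcal/mol and leaves 0.2 kcal/mol: within the allowance.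

This step is itself among the 95 steps counted.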